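`C[C:3](=O)[O:8]/[C:4](C)=[C:5](/F)[C:6](C(F)(F)F)=[O:7]`

What does swapping the bromine on C5 for fluorine do to the barrier of this acetyl shift?

Let us begin with the drawings, the fluoro member `C[C:3](=O)[O:8]/[C:4](C)=[C:5](/F)[C:6](C(F)(F)F)=[O:7]` and the bromo member `C[C:3](=O)[O:8]/[C:4](C)=[C:5](/Br)[C:6](C(F)(F)F)=[O:7]`. In each, the acetyl carbon C3 sits on O8, and O8 sits on C4, which also carries a methyl group. C4 is double-bonded to C5, and C5 carries the halogen. Next along the chain comes C6, with its trifluoromethyl group and its carbonyl oxygen O7. The step moves the acetyl group across: O7-C3 forms and O8-C3 breaks. Along the chain, C5-C4 drops to a single bond, C6-C5 rises to a double bond, C4-O8 rises to a double bond and O7-C6 drops to a single bond. The halogen stands on an atom that neither forms nor breaks a bond, in the middle of the chain, next to the two carbons that carry the oxygens.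

What might one guess from that alone? The forecaster pictured negative charge spread along the chain at the transition state, with an appreciable share on C5. It reasoned that bromine would accommodate such charge reasonably well. It thought that the compact lone pairs of fluorine would repel that charge, and it argued that fluorine would give up part of its stabilization of the reactant double bond. The forecaster expected the bromo member to have the lower barrier. It judged that sharing of the charge with the two oxygens would keep the gap between the barriers moderate.

Unless something else is named, an energy here is an electronic energy at ωB97M-V/def2-TZVP on geometries from B3LYP-D3(BJ)/def2-SVP in the gas phase, and a barrier is counted from the reactant at its lowest located minimum. The blind forecast that the bromo member would have the lower barrier holds: the barrier in electronic energy above the reactant at its lowest located minimum at ωB97M-V/def2-TZVP//B3LYP-D3(BJ)/def2-SVP in the gas phase for the fluoro member, 18.3 kcal/mol, is higher than that for the bromo member, 14.9 kcal/mol. On the size of the gap, the blind forecast of 1.5 kcal/mol for the gap by which the bromo member would lie below the other, both barriers taken in electronic energy above the reactant at its lowest located minimum at ωB97M-V/def2-TZVP//B3LYP-D3(BJ)/def2-SVP in the gas phase, came out 1.9 kcal/mol too small, which counts as a hit. The barrier in electronic energy above the reactant at its lowest located minimum at ωB97M-V/def2-TZVP//B3LYP-D3(BJ)/def2-SVP in the gas phase of the fluoro member lies 3.4 kcal/mol above that of the bromo member.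

Now for the transition states. The bonds to ask about are the two at the acetyl carbon, O7-C3 and O8-C3, and then how evenly they change. By bond order is meant the Wiberg bond order in the IAO basis, at B3LYP-D3(BJ)/def2-SVP. Comparing the two structures, the two members are about the same in the mean share of their change in bond order that the two forming and breaking bonds have made, the share of its change in bond order that O7-C3 has made, the share of its change in bond order that O8-C3 has made and the synchronicity, all at the transition state. Along the path, the transition state is central in both members.

Now take the end of the step, where the acetyl group has reached O7. The reaction energy in electronic energy between the separate, relaxed molecules of the two sides at ωB97M-V/def2-TZVP//B3LYP-D3(BJ)/def2-SVP in the gas phase for the bromo member, -0.3 kcal/mol, and that for the fluoro member, -0.2 kcal/mol, are about the same.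

The closing look goes back to the barriers: the barrier in electronic energy above the reactant at its lowest located minimum at B3LYP-D3(BJ)/def2-SVP in the gas phase for the fluoro member, 15.7 kcal/mol, is higher than that for the bromo member, 13.4 kcal/mol.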